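The bonds to be made and broken can be read from the labels of `C=[C:8]=[N:9]C.C[C:7](=O)[OH:4]>>C=[C:8]([N:9](C)[C:7](C)=O)[OH:4]`. N9-C7 forms and C8-O4 forms, C7-O4 breaks, and N9-C8 drops to a single bond. C7 is the carbonyl carbon of the acid and carries a methyl group; O4 is its hydroxyl oxygen and keeps its hydrogen. In the product, N9 bears its original methyl group and an acetyl group, while C8 bears the hydroxyl group and stays doubly bonded to its methylene carbon. O4 thus passes from C7 to C8, and C7 passes to N9, in the same step. At the saddle point of this step, the reacting atoms N9, C7, O4 and C8 form a ring of four atoms.

That saddle point and the minima on both sides were optimised at B3LYP-D3(BJ)/def2-SVP in the gas phase. Every other level in this text is a single point on those geometries. How much energy does it take to reach this ring? How far does the number differ from one level to the next?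

Energies are given in electronic energy at B3LYP-D3(BJ)/def2-SVP in the gas phase, unless something else is named, and a barrier is counted from the separated molecules. The shifts come ahead of the barriers themselves. Going from B3LYP-D3(BJ)/def2-SVP to M06-2X/def2-TZVP//B3LYP-D3(BJ)/def2-SVP, in electronic energy in the gas phase, raises the barrier, counted from the separated molecules, by 6.8 kcal/mol. For the other single-point level, going from B3LYP-D3(BJ)/def2-SVP to ωB97M-V/def2-TZVP//B3LYP-D3(BJ)/def2-SVP, in electronic energy in the gas phase, raises the barrier, counted from the separated molecules, by 4.3 kcal/mol. For the saddle point of this step, the barrier in electronic energy above the separated molecules in the gas phase, always with the saddle point and the minima on both sides as optimised at B3LYP-D3(BJ)/def2-SVP, comes to 45.4 kcal/mol at B3LYP-D3(BJ)/def2-SVP, 52.2 kcal/mol at M06-2X/def2-TZVP and 49.7 kcal/mol at ωB97M-V/def2-TZVP.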